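What did the forecaster have to go on? Only this drawing: `COC(OC)[C:2](=[O:5])/[CH:9]=[C:6](/C)[O:3][C:8](C)=O>>COC(OC)/[C:2]([O:5][C:8](C)=O)=[CH:9]/[C:6](C)=[O:3]`.

At first sight the forecaster pictured the acetyl group on O3 moving across to O5 through a cycle of O3, C6, C9, C2, O5 and C8.

As drawn, from left to right, this step is a 1,5-shift of an acyl group between the two oxygens of an enol ester of a 1,3-dicarbonyl compound.

What can be read off the drawing itself? In the reactant, O3 carries the acetyl group, whose carbon is C8, and O3 is joined to C6, which also bears a methyl group. C9 links C6 to C2, and C2 bears the dimethoxymethyl group and the carbonyl oxygen O5. On the right-hand side O5-C8 is the new bond and O3-C8 is lost. C6-O3 rises to a double bond and O5-C2 drops to a single bond, while C2-C9 rises to a double bond and C9-C6 drops to a single bond.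

Where should C8 sit at the top of the path, and what should the passage cost? The forecaster reasoned that the two ends of the system were closely matched, with a methyl group on one side and the dimethoxymethyl group on the other. That group was thought to withdraw electrons mildly and to stay out of conjugation. Reactant and product should then lie at nearly the same energy, and the transition state should be roughly symmetric. The forecaster concluded that the transition state would be central, with C8 about equidistant from O3 and O5. Both partial bonds to C8 should be stretched well beyond a normal ester bond. The forecaster argued that O5 would be a somewhat weaker nucleophile on account of the group beside C2, and that O3-C8 would be marginally the longer bond.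

For the cost, the forecaster assumed that C8 would have to bend toward tetrahedral geometry and that the acetyl group would have to give up its conjugation with the leaving oxygen. The pi electrons of the backbone would have to redistribute as well, and the gas phase should offer nothing to stabilise a polarized transition state. From these costs the forecaster inferred a free-energy barrier.

A picture is no number. Each part of this one needs its check: the energy, the two distances, and how far the bonds have come.

On what footing do the energies stand? The level is ωB97M-V/def2-TZVP//B3LYP-D3(BJ)/def2-SVP in the gas phase and the energies are given in free energy (low modes after Grimme, 1 M), unless something else is named; a barrier is counted from the reactant at its lowest located minimum.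

The first thing to pin down is the balance between the two ends, and for that the calculation has a reaction energy of -1.5 kcal/mol in free energy (low modes after Grimme, 1 M) between the separate, relaxed molecules of the two sides at ωB97M-V/def2-TZVP//B3LYP-D3(BJ)/def2-SVP in the gas phase.

How high is the pass between them? It comes out as a barrier of 13.8 kcal/mol in free energy (low modes after Grimme, 1 M) above the reactant at its lowest located minimum at ωB97M-V/def2-TZVP//B3LYP-D3(BJ)/def2-SVP in the gas phase.

The blind forecast of 28.0 kcal/mol for the barrier in free energy (low modes after Grimme, 1 M) above the reactant at its lowest located minimum at ωB97M-V/def2-TZVP//B3LYP-D3(BJ)/def2-SVP in the gas phase was 14.2 kcal/mol too high.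

Where, then, is C8 at the top of that pass? The bond it leaves starts from an O3-C8 distance of 1.38 Å at the reactant end of the path, and the optimised saddle point has an O3-C8 distance of 1.73 Å at the transition state.

The forecast of 1.88 Å for O3-C8 was 0.15 Å too long, which counts as a hit.

The other side needs the same check. The path ends with an O5-C8 distance of 1.38 Å at the product end of the path, and the saddle point has an O5-C8 distance of 1.74 Å at the transition state.

The forecast of 1.85 Å for O5-C8 was 0.11 Å too long, which counts as a hit.

Set side by side, O5-C8 at the transition state, 1.74 Å, and O3-C8, 1.73 Å, are about the same.

Distances alone leave open what the electrons are doing, and that has to be asked next. The charges are IAO charges and the bond orders are of Wiberg's kind, in the IAO basis, at B3LYP-D3(BJ)/def2-SVP.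

What do the atoms at the centre of the shift carry? The reactant has -0.33 e on O3 at the reactant end of the path, and the saddle point has -0.38 e on O3 at the transition state. The reactant has -0.42 e on O5 at the reactant end of the path, and the saddle point has -0.38 e on O5 at the transition state. For the migrating carbon, the reactant has 0.55 e on C8 at the reactant end of the path, and the saddle point has 0.55 e on C8 at the transition state.

What about the backbone that carries the shift? Along the carbon chain the saddle point shows a C2-C9 bond order of 1.38 and a C9-C6 bond order of 1.34. At the two carbon-oxygen links of that chain it shows a C6-O3 bond order of 1.40 and an O5-C2 bond order of 1.40.

Does the path break into separate events? Along the path the bonds change in one stage, and along the path O3-C8 and O5-C8 change together.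

How far have the two bonds to C8 come at the top? The saddle point has an O5-C8 bond order of 0.48 at the transition state and an O3-C8 bond order of 0.49. O5-C8 has covered 48% of the way to its product bond order, and O3-C8 has covered 51% of the way to its product bond order. The two forming and breaking bonds have made 50% of their change in bond order on average.

The blind forecast that the transition state would be central holds: this is a central transition state.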